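`C[CH:4]=[C:1]=O.C[Si](C)(C)CC[CH:3]=[O:6]>>C[Si](C)(C)CC[C@@H:3]1[C@H:4](C)[C:1](=O)[O:6]1`

`O=[C:1]=[CH:4]F.C[Si](C)(C)CC[CH:3]=[O:6]>>C[Si](C)(C)CC[C@@H:3]1[C@H:4](F)[C:1](=O)[O:6]1`

The two reactions drawn here belong to one class: read from left to right, each is a [2+2] cycloaddition of a ketene with a carbonyl compound to a beta-lactone.

Same in both: the aldehyde, with C3 as its carbonyl carbon and O6 as its carbonyl oxygen. From C3 its chain runs through two methylene groups to a trimethylsilyl group. The bond changes are shared as well. In the methyl member and the fluoro member alike, the ketene brings C1, its central carbon, which keeps its own oxygen, and C4, its end carbon, which carries one hydrogen. Two bonds form: C4-C3 and C1-O6. No bond breaks outright. C4-C1 drops to a single bond, and C3-O6 drops to a single bond.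

The changed group is on C4: a methyl group in the methyl member, a fluorine atom in the fluoro member. So it sits directly on a reacting atom, one that gains a bond. Each product is a beta-lactone, a ring of four atoms. In that ring, O6 links C1 to C3. C1 is now the lactone carbonyl carbon, C3 holds the silyl chain and a hydrogen, and C4 holds the changed group and a hydrogen. Both C3 and C4 are drawn as stereocentres.

The energies at both levels rest on the geometries optimised at B3LYP-D3(BJ)/def2-SVP; the zero of both barriers is the separated molecules; the kind of energy and the medium stay the same throughout: electronic energy, in the gas phase; a gap is called only where it is larger than 1.0 kcal/mol.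

At M06-2X/def2-TZVP one finds a barrier of 24.2 kcal/mol for the methyl member and of 12.6 kcal/mol for the fluoro member, a gap of 11.6 kcal/mol with the fluoro member as the lower.

For the methyl member the barrier at ωB97M-V/def2-TZVP is 22.9 kcal/mol, for the fluoro member it is 11.5 kcal/mol: the two lie 11.4 kcal/mol apart, and the fluoro member has the lower barrier.

The methyl member's barrier moves by -1.3 kcal/mol from M06-2X/def2-TZVP to ωB97M-V/def2-TZVP, the fluoro member's by -1.1 kcal/mol; the fluoro member's barrier less the methyl member's makes a gap of -11.6 kcal/mol before the change and of -11.4 kcal/mol after, a move of 0.2 kcal/mol.

With 461 pairs of 357 reactions of this class counted, the median size of a barrier's move is 1.0 kcal/mol, that of a gap's move 0.2 kcal/mol; 0.6 kcal/mol or less is the move of eight gaps in ten; counted over the 335 pairs whose gap is called at M06-2X/def2-TZVP: the same order at ωB97M-V/def2-TZVP in 322, the other order in none, too close to call in 13; this pair is one of those counted.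

With a further pair of the class in view, the gap at M06-2X/def2-TZVP carries over to ωB97M-V/def2-TZVP as it is, within 0.6 kcal/mol in eight cases of ten; the barriers themselves move at least twice as far: 1.0 kcal/mol in the median against 0.2 kcal/mol; none of these numbers says how accurate either level is.

The gap of this pair moves by 0.2 kcal/mol, which lies within the 0.6 kcal/mol that covers eight cases of ten; and the order stands: the lower barrier is the fluoro member's at M06-2X/def2-TZVP and at ωB97M-V/def2-TZVP.

How often such an estimate holds was counted on some computed cases of the class; for further cases it may hold less often.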